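Let us begin with what the forecaster could see, and what not. It had the two drawn molecules, the list of bonds that change, the level and the medium. It had no number from the calculation. We put the same drawings on the board: partner A is `C[C:1]1=[CH:8][CH:3]=[CH:5]C1`, which bears C1, C3, C5 and C8, and partner B is `[CH:2]#[C:4]C#N`, which bears C2 and C4. In partner A a five-membered ring holds the four carbons C1, C8, C3 and C5, and C1 bears a methyl group. In partner B the cyano group stands on C4, and C2 bears only a hydrogen. The bonds C1-C4 and C5-C2 are the new bonds of the product.

From these drawings the forecaster reasoned toward a barrier. It reasoned that the cyano group would drain electron density from the triple bond. The methyl group was expected to push the filled orbital of the ring diene up a little. The forecaster thought that a diene tied into a ring would already have the shape needed to react. Its guessed barrier should therefore lie below what a bare alkyne with an unsubstituted diene would need.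

On the two new bonds, the forecaster argued that they would not be equally advanced. It reasoned that C2 would be the more electrophilic end and would bond the sooner. C4 was expected to lag, with the cyano group steadying the negative charge that would gather there. The forecaster thought that the methyl group on C1 would hold back the approach to C4 further. C5-C2 should thus be the shorter distance and C1-C4 the longer one.

On the place of the saddle point, the forecaster reasoned that trading two pi bonds for two sigma bonds would release much energy. It expected a saddle point on the reactant side, with both bonds still long.

Now we turn to the calculation, and we take the geometry of the saddle point before any energy. The optimised structure has C1-C4 measuring 2.88 Å at the transition state. For this distance, the forecast of 2.45 Å for C1-C4 is 0.43 Å shorter than the calculated value. The other new bond appears as C5-C2 measuring 1.96 Å. The forecast of 2.15 Å for C5-C2 is 0.19 Å longer than the calculated value. The motion across the saddle point belongs to a single imaginary frequency of 422i cm-1, and within that mode C5-C2 makes up 96% of the stretching of the two forming bonds in the imaginary mode.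

How far have the bonds come? A word on terms here: by bond order is meant the Wiberg bond order in the IAO basis, by charge the IAO charge, at B3LYP-D3(BJ)/def2-SVP. In these terms C1-C4 has covered 13% of the way to its product bond order at the transition state, while C5-C2 has covered 47% of the way to its product bond order. We also note that on average the two forming bonds stand at 30% of their change in bond order. Where the saddle point lies on the path is then our question: the blind forecast that the transition state would be early holds: the saddle point is early.

What remains on the board is the height of the climb. Our convention for energies: the level is ωB97M-V/def2-TZVP//B3LYP-D3(BJ)/def2-SVP in the gas phase and the energies are given in enthalpy, unless something else is named; a barrier is counted from the separated molecules. The product side comes with a reaction energy in enthalpy between the separate, relaxed molecules of the two sides at ωB97M-V/def2-TZVP//B3LYP-D3(BJ)/def2-SVP in the gas phase that comes to -37.4 kcal/mol. For the climb itself we write down a barrier of 16.3 kcal/mol in enthalpy above the separated molecules at ωB97M-V/def2-TZVP//B3LYP-D3(BJ)/def2-SVP in the gas phase. As to that height, the blind forecast of 17.0 kcal/mol for the barrier in enthalpy above the separated molecules at ωB97M-V/def2-TZVP//B3LYP-D3(BJ)/def2-SVP in the gas phase lies 0.7 kcal/mol over the calculated value and counts as a hit.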